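What barrier does this step have, and how much does it depend on the kind of calculation behind it? Let us start from the structures, with the groups at and beside the reacting atoms: `COC(=O)C[C:7]1=[C:1](C)[CH2:9]S[CH2:5]1>>COC(=O)C[c:7]1[c:1](C)[cH:9]s[cH:5]1.[H][H]`. The step drawn here, read from left to right, is a loss of dihydrogen from a five-membered ring (a 1,4-elimination across the ring). The reactant is a ring of one sulfur and four carbons, with a double bond between C1 and C7. The reacting carbons C9 and C5 are the two methylene carbons of the ring, each bonded to the sulfur; C9 bears H9 and C5 bears H5, and each also bears a second hydrogen. Next to C9 stands C1, which carries a methyl group; next to C5 stands C7, which carries a methylene group joined to the methyl ester. Two bonds break, H9-C9 and C5-H5, and the two hydrogens leave as a new molecule as H9-H5 forms. In the ring of the product, `COC(=O)C[c:7]1[cH:5]s[cH:9][c:1]1C`, C9-C1 and C7-C5 are double bonds, C1-C7 is a single bond, and C9 and C5 each bear one hydrogen. Counted from the reactant at its lowest located minimum: electronic energies, gas phase, geometries from B3LYP-D3(BJ)/def2-SVP throughout. From M06-2X/def2-TZVP to ωB97M-V/def2-TZVP this step's barrier goes from 65.2 kcal/mol to 63.9 kcal/mol: by -1.3 kcal/mol. In its class, 266 steps computed alike, the same change comes to -1.1 kcal/mol in the median and to between -1.7 kcal/mol and -0.9 kcal/mol in eight of ten: this step lies inside that span. For a next step computed alike expect the barrier at ωB97M-V/def2-TZVP within 0.6 kcal/mol of its barrier at M06-2X/def2-TZVP plus the class's median: among the steps counted the allowance covered eight of ten or more. Before anything is added, this step's two barriers stand 1.3 kcal/mol apart; the sum with the median, 64.1 kcal/mol, is 0.2 kcal/mol off, within the allowance. The 266 steps counted include this step.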